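I read the drawn structures before anything else. The reactant is `OC1N=CNO1`, with labels `N1O[CH:7]([OH:9])[N:5]=[CH:2]1`. It is a five-membered ring. C7 bears the hydroxyl group with O9. C7 is also bonded to the ring oxygen and to N5. N5 is double-bonded to C2, and C2 is bonded to the ring nitrogen that bears a hydrogen. The product is `OC1N=CON1`, with labels `N1O[CH:7]=[N:5][CH:2]1[OH:9]`. There the hydroxyl group sits on C2, and the double bond lies between C7 and N5.

I commit to the list of changes. C2-O9 forms. C7-O9 breaks. C2-N5 drops to a single bond. C7-N5 rises to a double bond. The reacting atoms C7, N5, C2 and O9 make a ring of four atoms at the transition state. The hydroxyl group changes carbons, with one nitrogen between the two.

What would one say without any number? The forecaster pictured O9 bridging both carbons, and it reasoned that the lone pairs on O9 would allow partial bonds to both at once. The forecaster judged the two carbons to be electronically alike, since each was thought to have N5 and one further heteroatom beside it. It reasoned that both partial bonds to O9 should therefore be stretched to about the same length, with the breaking one expected to be a shade shorter. The forecaster argued that the leaving carbon would pick up its double bond to N5 early, so it expected the breaking bond to be further along than the forming one. On the barrier, the forecaster thought the four-membered arrangement cramped, and it reasoned that the carbons of a small ring could not spread apart to ease it. It expected a height typical of four-centre migrations.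

Now the saddle point itself. How long are the two bonds to O9 there? On these two lengths the calculation gives a plain comparison: C2-O9 at the transition state, 2.30 Å, and C7-O9, 2.29 Å, are about the same. On the forming bond, the blind forecast of 2.02 Å for C2-O9 at the transition state was 0.28 Å too short. On the breaking bond, the forecast of 1.98 Å for C7-O9 was 0.31 Å too short.

Lengths alone do not tell me how far each bond has changed, so I need a convention: by bond order is meant the Wiberg bond order in the IAO basis, by charge the IAO charge, at B3LYP-D3(BJ)/def2-SVP on the data set's geometries. The calculation gives C2-O9 with a bond order of 0.27 at the transition state and C7-O9 with a bond order of 0.28. On how far each has come: C2-O9 has made 27% of its change in bond order, and C7-O9 has made 73% of its change in bond order. On the two changing bonds: the blind forecast that C7-O9 would be further along than C2-O9 at the transition state holds: at the transition state, C2-O9 is less advanced than C7-O9. On the average of the two, the two forming and breaking bonds have made 50% of their change in bond order on average at the transition state, and the saddle point is central.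

What of the two bonds to N5? The calculation gives C2-N5 with a bond order of 1.43 at the transition state and C7-N5 with a bond order of 1.45. And where does the charge sit? The calculation puts a charge of -0.83 e on O9, beside a charge of 0.18 e on C2 and a charge of 0.28 e on C7.

Only now the energies. The convention comes before them: energies are given in electronic energy at B3LYP-D3/TZVP in the gas phase, unless something else is named, and a barrier is counted from the reactant as the data set optimised it on its own. The energies are the RGD1 data set's own, at B3LYP-D3/TZVP; the set assigned the saddle point to this reaction with a trained classifier and reports no path followed from it at a DFT level; bond orders and charges are ours, at B3LYP-D3(BJ)/def2-SVP on the data set's geometries. How high is the climb? The calculation gives a barrier in electronic energy at B3LYP-D3/TZVP in the gas phase (above the reactant as the data set optimised it on its own) that comes to 57.5 kcal/mol. On the height: the blind forecast of 46.0 kcal/mol for the barrier in electronic energy at B3LYP-D3/TZVP in the gas phase (above the reactant as the data set optimised it on its own) was 11.5 kcal/mol too low. How do the two sides compare? The calculation gives a -0.4 kcal/mol reaction energy in electronic energy at B3LYP-D3/TZVP in the gas phase (between the molecules of the two sides, each as the data set optimised it on its own). For the way back the calculation gives a reverse barrier in electronic energy at B3LYP-D3/TZVP in the gas phase (above the product as the data set optimised it on its own) that comes to 57.9 kcal/mol.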